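I start with the bonds in `COC(=O)C[CH2:2][C:3](=[O:9])[N-:8][Cl:5]>>COC(=O)C[CH2:2][N:8]=[C:3]=[O:9].[Cl-:5]`. C2-N8 forms. C2-C3 breaks. N8-Cl5 breaks. So C2 is bonded to C3 in the reactant and to N8 in the product. C3-N8 rises to a double bond. Cl5 leaves as an ion, and the negative charge that stands on N8 in the drawing stands on Cl5 on the product side. The methyl ester end takes no part in these drawn changes; I set it aside.

As drawn, from left to right, this step is a Hofmann rearrangement of an N-haloamide anion to an isocyanate and a halide ion.

Now I have the changes, and I want a number for them. How high is the saddle point of this step? From which minimum do I count it? What becomes of that number when I keep the structures and change the level of theory? What does the medium do to it?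

I need a convention before any energy: the level is ωB97M-V/def2-TZVP//B3LYP-D3(BJ)/ma-def2-SVP (with p functions on hydrogen) in a conductor-like polarizable continuum model of water, the energies are given in electronic energy and a barrier is counted from the reactant at its lowest located minimum, unless something else is named; the geometries were optimised in that medium too. On that footing the step has a barrier of 23.3 kcal/mol above the reactant at its lowest located minimum, in electronic energy at ωB97M-V/def2-TZVP//B3LYP-D3(BJ)/ma-def2-SVP (with p functions on hydrogen) in a conductor-like polarizable continuum model of water.

Next, the starting point. One species goes in, so there is no pair of separated partners to count from. The path has a minimum of its own at the reactant end, and I take that as a second zero. That zero gives a barrier of 23.1 kcal/mol above the minimum at the reactant end of the path, in electronic energy at ωB97M-V/def2-TZVP//B3LYP-D3(BJ)/ma-def2-SVP (with p functions on hydrogen) in a conductor-like polarizable continuum model of water.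

Now the level of theory. Keeping the structures of the saddle point and of the minima on both sides as B3LYP-D3(BJ)/ma-def2-SVP (with p functions on hydrogen) gave them, the barrier in electronic energy above the reactant at its lowest located minimum in a conductor-like polarizable continuum model of water is 16.7 kcal/mol at B3LYP-D3(BJ)/ma-def2-SVP (with p functions on hydrogen), 18.4 kcal/mol at B3LYP-D3(BJ)/def2-TZVP, 22.4 kcal/mol at ωB97X-D/def2-TZVP and 23.3 kcal/mol at ωB97M-V/def2-TZVP.

Last, the medium. I leave the geometries alone and swap the continuum around them, one at a time. The barrier, counted from the reactant at its lowest located minimum, falls by 5.3 kcal/mol on the way from the gas phase into a conductor-like polarizable continuum model of dichloromethane, at B3LYP-D3(BJ)/ma-def2-SVP (with p functions on hydrogen), both on the geometries optimised in a conductor-like polarizable continuum model of water, in electronic energy. I go on to the next continuum. The barrier, counted from the reactant at its lowest located minimum, falls by 6.1 kcal/mol on the way from the gas phase into a conductor-like polarizable continuum model of acetonitrile, at B3LYP-D3(BJ)/ma-def2-SVP (with p functions on hydrogen), both on the geometries optimised in a conductor-like polarizable continuum model of water, in electronic energy. I finish with the medium of the geometry. The barrier, counted from the reactant at its lowest located minimum, falls by 6.3 kcal/mol on the way from the gas phase into a conductor-like polarizable continuum model of water, at B3LYP-D3(BJ)/ma-def2-SVP (with p functions on hydrogen), both on the geometries optimised in a conductor-like polarizable continuum model of water, in electronic energy.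

Where does the step lead? It leads to `COC(=O)CCN=C=O` and `[Cl-]`. The step has a reaction energy that comes to -44.4 kcal/mol between the minima at the two ends of the path, in electronic energy at B3LYP-D3(BJ)/ma-def2-SVP (with p functions on hydrogen) in a conductor-like polarizable continuum model of water. It also has a reaction energy that comes to -37.0 kcal/mol between the minima at the two ends of the path, in electronic energy at ωB97M-V/def2-TZVP//B3LYP-D3(BJ)/ma-def2-SVP (with p functions on hydrogen) in a conductor-like polarizable continuum model of water.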